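Student: How high is the barrier when the cyclic carbamate `O=C1NCCO1` falls apart into `CC=O` and `N=C=O`, and what does the transition state look like?

Tutor: Let us begin where a forecaster began who had only the drawn structures to go on. The forecaster pictured a hydrogen that would have to slide from one saturated carbon to its neighbour. It reasoned that a hydrogen bridging two carbons would overlap poorly with both, so the shift should be costly in itself. The forecaster thought that the two breaking ring bonds would help the migration along. It expected the climb to stay very high all the same, since two strong bonds of a stable ring would have to break in a single step. For the geometry, the forecaster pictured the hydrogen about midway between the two carbons, with the new bond expected to be somewhat stretched beyond a normal bond of its kind. The bond from the ring oxygen to the carbonyl carbon should, in the forecaster's view, be far on its way to cleavage. With the hydrogen bridging and the ring bonds partly gone, the forecaster judged that the transition state would be central.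

Now read the labelled reaction for yourself: `O=[C:7]1[O:6][CH2:9][CH2:3][NH:2]1>>[CH3:3][CH:9]=[O:6].O=[C:7]=[NH:2]`. The reactant is a ring of five atoms. C7-O6 breaks and N2-C3 breaks, which frees the fragment that holds C7 and N2. H9 moves across: C9-H9 breaks and C3-H9 forms. At the saddle point the reacting atoms form a ring of six atoms.

Take the migrating hydrogen as the starting question. In the reactant the optimised structure has a C9-H9 distance of 1.10 Å at the reactant end of the path. At the saddle point the calculation finds a C9-H9 distance of 1.30 Å at the transition state and a C3-H9 distance of 1.53 Å. The forecast of 1.35 Å for C3-H9 was 0.18 Å too short.

Next come the two ring bonds. They start from a C7-O6 distance of 1.37 Å at the reactant end of the path and an N2-C3 distance of 1.45 Å. The saddle point shows an N2-C3 distance of 2.17 Å at the transition state and a C7-O6 distance of 1.92 Å. On the carbon-oxygen distance, the forecast of 2.00 Å for C7-O6 was 0.08 Å too long, which counts as a hit.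

How far has each bond come by then? A word on the measures: the charges are IAO charges and the bond orders are of Wiberg's kind, in the IAO basis. Among the ring bonds, N2-C3 has made 71% of its change in bond order at the transition state, and C7-O6 has made 66% of its change in bond order. For the hydrogen, C9-H9 has made 46% of its change in bond order, and C3-H9 has made 34% of its change in bond order. On average the four forming and breaking bonds stand at 54% of their change in bond order. As to where the saddle point lies on the path, the blind forecast that the transition state would be central holds: the transition state is central.

That leaves your question about the height. The convention is this: barriers are counted from the minimum at the reactant end of the path; unless something else is named they are given in electronic energy, in the gas phase, at B3LYP-D3(BJ)/def2-SVP. Two other functionals were tried on the same structures, and they give a barrier in electronic energy above the minimum at the reactant end of the path at M06-2X/def2-TZVP//B3LYP-D3(BJ)/def2-SVP in the gas phase that comes to 96.7 kcal/mol and a barrier in electronic energy above the minimum at the reactant end of the path at ωB97M-V/def2-TZVP//B3LYP-D3(BJ)/def2-SVP in the gas phase that comes to 94.9 kcal/mol. The level of the geometry itself yields a barrier in electronic energy above the minimum at the reactant end of the path at B3LYP-D3(BJ)/def2-SVP in the gas phase that comes to 92.4 kcal/mol. The blind forecast of 70.0 kcal/mol for the barrier in electronic energy above the minimum at the reactant end of the path at B3LYP-D3(BJ)/def2-SVP in the gas phase was 22.4 kcal/mol too low.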